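`CO[c:4]1[cH:9][cH:1]o[cH:7]1.C[C:2]([N+](=O)[O-])=[CH2:3]`

A methoxy group sits on C4 of the five-membered ring of `CO[c:4]1[cH:9][cH:1]o[cH:7]1`, and C4 stands next to both C7 and C9, while the ring oxygen links C1 to C7. In `[CH2:3]=[C:2](C)[N+](=O)[O-]` the carbon C2 carries a methyl group and a nitro group, and C3 is a methylene end. Two bonds form, C1-C3 and C7-C2, and the ring oxygen becomes a bridge between C1 and C7 in the product. The reacting atoms form a ring of six atoms at the transition state, in an endo arrangement. As drawn, from left to right, this step is a Diels-Alder reaction.

The forecaster reasoned that the five-membered ring would have to give up its delocalization, which would make it a reluctant partner. The forecaster argued that the methoxy group would make the ring more nucleophilic and that the nitro group would make the other molecule very electron-poor. Both effects should lower the barrier. The forecaster judged the joining of C7 to the nitro-bearing C2 to be the electronically less favourable orientation, so the barrier should stay above what the substituents alone would suggest. The forecaster expected a downhill reaction, and it reasoned that the oxygen-bridged skeleton and the quaternary carbon at C2 would limit the energy released.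

The level is ωB97M-V/def2-TZVP//B3LYP-D3(BJ)/def2-SVP in the gas phase and the energies are given in electronic energy, unless something else is named; a barrier is counted from the separated molecules. The saddle point of this path stands at a 14.5 kcal/mol barrier in electronic energy above the separated molecules at ωB97M-V/def2-TZVP//B3LYP-D3(BJ)/def2-SVP in the gas phase. As for the height of this saddle point, the blind forecast of 19.0 kcal/mol for the barrier in electronic energy above the separated molecules at ωB97M-V/def2-TZVP//B3LYP-D3(BJ)/def2-SVP in the gas phase came out 4.5 kcal/mol too high. For the product the calculation finds a -21.6 kcal/mol reaction energy in electronic energy between the separate, relaxed molecules of the two sides at ωB97M-V/def2-TZVP//B3LYP-D3(BJ)/def2-SVP in the gas phase. The blind forecast of -13.0 kcal/mol for the reaction energy in electronic energy between the separate, relaxed molecules of the two sides at ωB97M-V/def2-TZVP//B3LYP-D3(BJ)/def2-SVP in the gas phase came out 8.6 kcal/mol too high.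

The same saddle point carries other numbers when the kind of energy changes. The first correction leads to a 15.9 kcal/mol barrier in electronic energy with zero-point energy above the separated molecules at ωB97M-V/def2-TZVP//B3LYP-D3(BJ)/def2-SVP in the gas phase. Next comes a 15.3 kcal/mol barrier in enthalpy above the separated molecules at ωB97M-V/def2-TZVP//B3LYP-D3(BJ)/def2-SVP in the gas phase. Then stands a 29.5 kcal/mol barrier in free energy (harmonic, 1 atm) above the separated molecules at ωB97M-V/def2-TZVP//B3LYP-D3(BJ)/def2-SVP in the gas phase. A different treatment of the low modes leads to a 29.7 kcal/mol barrier in free energy (low modes after Grimme, 1 atm) above the separated molecules at ωB97M-V/def2-TZVP//B3LYP-D3(BJ)/def2-SVP in the gas phase. The standard state of a free energy for dissolved molecules is unit molar concentration, where that of a gas is unit pressure. Changing the standard state gives a 27.6 kcal/mol barrier in free energy (harmonic, 1 M) above the separated molecules at ωB97M-V/def2-TZVP//B3LYP-D3(BJ)/def2-SVP in the gas phase and a 27.8 kcal/mol barrier in free energy (low modes after Grimme, 1 M) above the separated molecules at ωB97M-V/def2-TZVP//B3LYP-D3(BJ)/def2-SVP in the gas phase.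

The count also has a second possible starting point. From that zero the calculation arrives at a 20.1 kcal/mol barrier in electronic energy above the complex of the two partners at ωB97M-V/def2-TZVP//B3LYP-D3(BJ)/def2-SVP in the gas phase. Counted from the complex of the two partners the barrier in electronic energy at B3LYP-D3(BJ)/def2-SVP in the gas phase is 8.6 kcal/mol higher than counted from the separated molecules. Keep basis-set superposition in mind: with a double-zeta basis, partners that sit close use each other's basis functions, so the complex and the saddle point both come out a few kcal/mol too low relative to the separated molecules.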